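We start with what the forecaster could see: two structures, the bonds that change and the question put to it. It could see no energy, no length and no orbital. Let us put the same drawing on the board: `C[C:7](C)=[S+:3][O-:2].C1CC1[C:8]#[CH:5]>>C[C:7]1(C)[S:3][O:2][C:8](C2CC2)=[CH:5]1`. As drawn, from left to right, this step is a 1,3-dipolar cycloaddition of a sulfine (a thiocarbonyl oxide) to an alkyne. Partner A is `C[C:7](C)=[S+:3][O-:2]`, which bears O2, S3 and C7, and partner B is `[CH:5]#[C:8]C1CC1`, which bears C5 and C8.

Let us read the drawing slowly. C7 carries two methyl groups and is doubly bonded to S3, which bears a formal positive charge, and O2 on S3 bears the negative one. C5 is the terminal alkyne carbon, and C8 carries the cyclopropyl ring. Two bonds form, C7-C5 and O2-C8, and C7-S3 drops to a single bond. The product is a ring of five atoms, with S3 still bonded to O2 and a double bond between C8 and C5.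

What could somebody make of this with no numbers? The forecaster reasoned that partner A would be only a moderate dipole and that partner B would be a sluggish dipolarophile. It thought the two methyl groups on C7 would add to the cost, and it guessed a barrier from these considerations. The forecaster expected those methyl groups to raise the nucleophilic character of C7. It reasoned that the carbon-carbon bond would lead and would be the shorter of the two at the saddle point. It thought the cyclopropyl group would support positive character at C8, so the carbon-oxygen bond would need less progress. It expected both forming bonds to sit at typical cycloaddition distances. The forecaster reasoned that an exothermic ring closure would leave the saddle point central.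

We leave the forecast there and turn to the calculation. For the energies that come now, barriers are counted from the separated molecules; unless something else is named they are given in electronic energy, in the gas phase, at ωB97X-D/def2-TZVP//B3LYP-D3(BJ)/def2-SVP. The saddle point carries a single imaginary frequency of 435i cm-1, and the path runs in one stage. Between the two ends of the step, the calculation assigns a reaction energy in electronic energy between the separate, relaxed molecules of the two sides at ωB97X-D/def2-TZVP//B3LYP-D3(BJ)/def2-SVP in the gas phase that comes to -46.3 kcal/mol.

How high is the climb to the saddle point? In the calculation the climb comes out as a 26.5 kcal/mol barrier in electronic energy above the separated molecules at ωB97X-D/def2-TZVP//B3LYP-D3(BJ)/def2-SVP in the gas phase. The blind forecast of 24.0 kcal/mol for the barrier in electronic energy above the separated molecules at ωB97X-D/def2-TZVP//B3LYP-D3(BJ)/def2-SVP in the gas phase lies 2.5 kcal/mol under the calculated value.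

Now we look at the geometry of the two forming bonds. On the carbon side, the optimised structure has C7-C5 at 2.14 Å at the transition state. The forecast of 2.20 Å for C7-C5 is 0.06 Å longer than the calculated value and counts as a hit. On the oxygen side, we find O2-C8 at 2.28 Å. The forecast of 2.32 Å for O2-C8 is 0.04 Å longer than the calculated value and counts as a hit. For scale, the path ends with C7-C5 at 1.51 Å at the product end of the path and O2-C8 at 1.36 Å.

Next we want the electrons, and from now on bond orders are Wiberg bond orders in the IAO basis and charges are IAO charges, at B3LYP-D3(BJ)/def2-SVP. Which orbital pair stands closest across the two partners? The gap from the HOMO of partner A to the LUMO of partner B at B3LYP-D3(BJ)/def2-SVP, 7.3 eV, is larger than the gap from the HOMO of partner B to the LUMO of partner A at B3LYP-D3(BJ)/def2-SVP, 5.1 eV. At the saddle point, partner B has given up 0.05 e of charge at the transition state, and partner A has taken up 0.05 e of charge at the transition state.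

Then the bonds themselves. The two new ones stand at a C7-C5 bond order of 0.37 at the transition state and an O2-C8 bond order of 0.25. Beside them we find a C7-S3 bond order of 1.27, a C5-C8 bond order of 2.45 and an S3-O2 bond order of 1.15. As for the sequence, along the path C7-C5 changes before O2-C8, and the pair shows a synchronicity of 0.77 at the transition state.

Where on the path, then, does the saddle point stand? C7-C5 has covered 37% of the way to its product bond order at the transition state, and O2-C8 has covered 23% of the way to its product bond order. The two forming bonds have made 30% of their change in bond order on average. The blind forecast that the transition state would be central does not hold: the saddle point is early.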